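What happens, bond by bond and in energy, in the step `FC(F)[C:5]#[N+:7][S-:9].CN(c1ccccc1)[C:1]#[N:4]>>CN(c1ccccc1)[c:1]1[s:9][n:7][c:5](C(F)F)[n:4]1`?

C5-N4 and S9-C1 have to form, and no bond breaks outright. C5-N7 and N4-C1 are drawn as triple bonds on the left and as ring bonds on the right. The step drawn here, read from left to right, is a 1,3-dipolar cycloaddition of a nitrile sulfide to a nitrile. Partner A is `FC(F)[C:5]#[N+:7][S-:9]`, which bears C5, N7 and S9, and partner B is `CN([C:1]#[N:4])c1ccccc1`, which bears C1 and N4.

The product holds a five-membered ring. Its members are C1, S9, N7, C5 and N4. Partner A supplies the chain C5, N7, S9, with N7 in the middle, so each new bond starts from one end of that chain. C5 carries the difluoromethyl group. C1 carries the nitrogen with its methyl and phenyl groups. N7 gains no new partner.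

That leaves several questions. How long are the two new bonds at the transition state, and how far has each come? Does the path pass through an intermediate? Which partner gives electrons? How high is the barrier, and where does the step end?

By bond order is meant the Wiberg bond order in the IAO basis, by charge the IAO charge, at B3LYP-D3(BJ)/def2-SVP. The optimised transition state has 2.02 Å for C5-N4 and 2.85 Å for S9-C1 at the transition state and a single imaginary frequency of 348i cm-1. The finished ring has C5-N4 at 1.36 Å at the product end of the path and S9-C1 at 1.77 Å. In the calculation the two new bonds appear as C5-N4 with a bond order of 0.31 at the transition state and S9-C1 with a bond order of 0.18. The two drawn triple bonds stand as C5-N7 with a bond order of 2.20 and N4-C1 with a bond order of 2.47. C5-N4 has covered 25% of the way to its product bond order, and S9-C1 has covered 17% of the way to its product bond order. The two forming bonds have made 21% of their change in bond order on average, and the saddle point is early. The path runs in one stage, with a synchronicity of 0.80 at the transition state.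

Now the direction of electron flow. In the computed orbitals, the gap from the HOMO of partner B to the LUMO of partner A at B3LYP-D3(BJ)/def2-SVP, 4.8 eV, is smaller than the gap from the HOMO of partner A to the LUMO of partner B at B3LYP-D3(BJ)/def2-SVP, 6.0 eV. At the saddle point, partner B has given up 0.04 e of charge at the transition state, and partner A has taken up 0.04 e of charge at the transition state.

How high is the barrier? Energies are given in electronic energy at ωB97M-V/def2-TZVP//B3LYP-D3(BJ)/def2-SVP in the gas phase, unless something else is named, and a barrier is counted from the complex of the two partners. The calculation gives a 17.0 kcal/mol barrier in electronic energy above the complex of the two partners at ωB97M-V/def2-TZVP//B3LYP-D3(BJ)/def2-SVP in the gas phase.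

What does it cost to bend each partner into shape? In the computed fragments, the electronic distortion energy of partner B at B3LYP-D3(BJ)/def2-SVP in the gas phase, 5.8 kcal/mol, is smaller than that of partner A, 14.8 kcal/mol. On the computed energies, the 14.8 kcal/mol of electronic energy to distort partner A, the 5.8 kcal/mol of electronic energy to distort partner B and the electronic interaction energy of -18.3 kcal/mol between them add up to the barrier of 2.3 kcal/mol in electronic energy above the separated molecules at B3LYP-D3(BJ)/def2-SVP in the gas phase.

For the end of the step, the calculation arrives at a reaction energy in electronic energy between the minima at the two ends of the path at ωB97M-V/def2-TZVP//B3LYP-D3(BJ)/def2-SVP in the gas phase that comes to -59.7 kcal/mol.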